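Two bonds have to be made in `CC(=O)c1cccc([C:4]#[N+:1][S-:7])c1.Br[C:5]#[CH:8]>>CC(=O)c1cccc(-[c:4]2[n:1][s:7][c:5](Br)[cH:8]2)c1`: C4-C8 and S7-C5. And what has to be broken? Nothing outright. C4-N1 is a triple bond on the left and a bond of the ring on the right, and C8-C5 is a triple bond on the left and a bond of that same ring on the right.

Look at the left-hand partner with me. It is a nitrile sulfide: C4 carries the six-membered carbon ring, N1 bears a formal positive charge, and S7 bears a formal negative charge at the end of the chain. So the chain C4, N1, S7 has two ends that can take up a new bond, C4 and S7. The six-membered carbon ring also carries an acetyl group, meta to the ring carbon that holds C4, and you will find that group drawn unchanged on both sides.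

Now the right-hand partner, bromoacetylene. C5 bears the bromine and C8 bears the hydrogen. Which end of the alkyne meets which end of the chain? The product tells you: S7 is bonded to C5, the carbon with the bromine, and C4 is bonded to C8, the carbon with the hydrogen. Count round the new ring of the product and you reach five atoms, three from the nitrile sulfide and two from the alkyne. Walk it yourself: C4, N1, S7, C5, C8, and back to C4. N1 stays bonded to S7 throughout, and the formal charges on N1 and S7 are gone in the product as drawn. What do you have then? An isothiazole, with the bromine on the carbon next to sulfur and the acetylphenyl group on the carbon next to nitrogen.

The calculation treats all of this as a single step, with one saddle point between the complex of the two partners and the product. How high is that saddle point?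

Energies are electronic, at B3LYP-D3(BJ)/def2-SVP; the barrier is counted from the complex of the two partners; each number in a solvent rests on single points at the gas-phase geometries and is set against the gas phase; 0.5 kcal/mol or less counts as about the same. For this step the calculation finds a barrier of 15.3 kcal/mol in the gas phase. In acetonitrile the conductor-like model lowers the barrier by 0.2 kcal/mol and SMD lowers it by 0.7 kcal/mol: the first counts as about the same as in the gas phase. In toluene the conductor-like model lowers the barrier by 0.2 kcal/mol and SMD lowers it by 0.4 kcal/mol: both count as about the same as in the gas phase. Between the two solvents in the conductor-like model the barrier differs by 0.0 kcal/mol, which counts as about the same. Keep the drawn product in view here: the bromine stays on C5 and the hydrogen stays on C8. The charges are IAO charges. The labelled atoms are C4, N1 and S7 of the nitrile sulfide and C5 and C8 of the alkyne, and at them C4-C8 and S7-C5 form, and C4-N1 and C8-C5 go from triple bonds to bonds of the ring. At the transition state the labelled atoms bear about as much charge, signs aside, as at the reactant end of the path. Of every 100 steps computed alike whose labelled atoms bear about as much charge, signs aside, at the transition state, acetonitrile in the conductor-like model lowers the barrier in 46, leaves it about the same in 36 and raises it in 18: this step is one of the 36 with about the same barrier; in SMD acetonitrile lowers this step's barrier.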